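Let us start with what the forecaster could see, and what not. It had the two drawn molecules, the list of bonds that change, and the method to be used; it had no number from any calculation. You are in the same position for a moment, so look at the structures with me. Partner A is `[CH2:7]=[CH:2][C:3](=[CH2:5])Cl`, which bears C2, C3, C5 and C7, and partner B is `N#C/[CH:6]=[CH:4]/Cl`, which bears C4 and C6. In partner A, chlorine sits on C3, and C3 is joined to the methylene end C5 and to C2, which carries the other methylene end, C7. In partner B, C6 carries the cyano group and C4 carries chlorine. The whole change reads `Cl[C:3]([CH:2]=[CH2:7])=[CH2:5].N#C/[CH:6]=[CH:4]/Cl>>N#C[C@H:6]1[CH2:5][C:3](Cl)=[CH:2][CH2:7][C@@H:4]1Cl`. Which bonds are new? C7-C4 forms and C5-C6 forms, and that closes a ring. The product is `N#C[C@H:6]1[CH2:5][C:3](Cl)=[CH:2][CH2:7][C@@H:4]1Cl`, a six-membered carbon ring that keeps one double bond, between C2 and C3.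

What did the forecaster make of this? The forecaster reasoned that the cyano group should pull down the accepting orbital of partner B. It thought the chlorine on C3 would give with one hand and take with the other, so that the pairing would be only moderately activated. The forecaster judged the barrier from what it thought usual for gas-phase additions of this family. For the geometry, the forecaster expected the two new bonds to be unequal at the saddle point. It reasoned that C5-C6 should be the tighter of the two, since it mistakenly assumed the bigger orbital coefficient of partner B at the cyano-bearing C6, whereas in the accepting orbital the bigger coefficient is at C4, β to the cyano group. It expected C7-C4, to the chlorine-bearing carbon, to be the longer one. With both new bonds expected to be still long, the forecaster concluded that the saddle point would come early on the way to the product.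

Now to the calculation, beginning with the geometry. How is the saddle point built? The reacting atoms form a ring of six atoms there, in the exo arrangement, and the path has a single stage. How close have C7 and C4 come? The optimised structure has a C7-C4 distance of 2.16 Å at the transition state. The forecast of 2.35 Å for C7-C4 was 0.19 Å too long. And the other pair of carbons? For them the same structure shows a C5-C6 distance of 2.36 Å. As to this second contact, the forecast of 2.15 Å for C5-C6 was 0.21 Å too short.

Lengths are one way of looking at a bond; bond orders are another. A word on the bookkeeping: charges are IAO charges and bond orders are Wiberg bond orders in the IAO basis, at B3LYP-D3(BJ)/def2-SVP. Counted that way, C7-C4 has made 39% of its change in bond order at the transition state, and C5-C6 has made 32% of its change in bond order. The old double bonds of partner A stand at a bond order of 1.48 for C7-C2 and a bond order of 1.52 for C3-C5, while the link between them has a bond order of 1.34 for C2-C3. Across the two new bonds, on average the two forming bonds stand at 35% of their change in bond order. Where on the path does that place the saddle point? The blind forecast that the transition state would be early holds: the saddle point is early.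

Does charge move between the partners? Yes: partner A has given up 0.11 e of charge at the transition state.

That leaves the height of the climb. You need the convention before the number: what follows is electronic energy at ωB97M-V/def2-TZVP on geometries from B3LYP-D3(BJ)/def2-SVP in the gas phase wherever nothing else is named, with each barrier counted from the separated molecules. For this addition the calculation gives a 20.8 kcal/mol barrier in electronic energy above the separated molecules at ωB97M-V/def2-TZVP//B3LYP-D3(BJ)/def2-SVP in the gas phase. On that height, the blind forecast of 20.0 kcal/mol for the barrier in electronic energy above the separated molecules at ωB97M-V/def2-TZVP//B3LYP-D3(BJ)/def2-SVP in the gas phase was 0.8 kcal/mol too low, which counts as a hit.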